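The bonds that change can be read off the drawn reaction, `C=N[CH:3]([OH:8])/[CH:4]=[CH:2]/N>>C=N/[CH:3]=[CH:4]\[CH:2](N)[OH:8]`. The reactant is a chain in which a carbon bearing a hydroxyl group and an imine nitrogen is joined to an alkene whose other end bears an amino group. The hydroxyl group passes from one end of the three-carbon unit to the other: C3-O8 breaks and C2-O8 forms, while the drawn double bond changes place.

Reactant end of the path, transition state, product end: in that order, the labelled atoms' IAO charges, at B3LYP-D3(BJ)/def2-SVP, in e: C2 0.00, 0.13, 0.19; C4 -0.28, -0.28, -0.18; C3 0.20, 0.12, -0.03; O8 -0.54, -0.76, -0.55.

O8 is the oxygen of the migrating hydroxyl group, bonded to the imine-bearing carbon in the reactant and to the amine-bearing carbon in the product; at the transition state O8 is more negative than at the reactant end of the path, by 0.22 e, and than at the product end, by 0.21 e. C2 is the alkene carbon that carries the amino group and receives the hydroxyl group, and on the way to the transition state C2 has become more positive by 0.13 e: the largest such shift among the labelled atoms.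

Bond by bond, the Wiberg order (IAO basis, at B3LYP-D3(BJ)/def2-SVP) at the reactant end of the path, the transition state, the product end: C2-O8 0.01, 0.31, 0.94; C3-O8 0.97, 0.30, 0.01; C2-C4 1.76, 1.29, 1.00; C3-C4 1.01, 1.46, 1.82.

The reacting atoms C2, C4, C3 and O8 form a ring of four atoms at the transition state. Within that ring, of the bonds that form or break, C3-O8, which breaks, has come furthest at the transition state, 69% of its change in bond order, and C2-O8, which forms, least, 32%. A synchronicity of 1 would mean that the bonds that form or break (C2-O8 and C3-O8) have all gone through the same share of their change in bond order at the transition state; it is 0.63, and the bonds that only change their order are not counted in it.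

Reactant end of the path, transition state, product end: in that order, the sum of the Wiberg orders of the changing bonds that end at one atom: O8 (C2-O8 and C3-O8): 0.98, 0.61, 0.95, the transition state's the lowest of the three; C2 (C2-O8 and C2-C4): 1.77, 1.60, 1.94, the transition state's the lowest of the three. Where a labelled atom with two or more changing bonds is more negative at the transition state than at either end of the path, the sum of these bonds' orders is lowest at the transition state, by 0.10 or more against both ends, in 95 of every 100 such atoms in the steps computed for this set as this one was, neither lowest nor highest by that much in 5, and highest in 0; O8 belongs to the 95 with the lowest sum at the transition state.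

For this passage of the hydroxyl group along the carbon chain the calculation gives a 61.8 kcal/mol barrier in electronic energy above the minimum at the reactant end of the path at ωB97M-V/def2-TZVP//B3LYP-D3(BJ)/def2-SVP in the gas phase.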